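Reading the groups straight off the drawing, `FC(F)(F)c1cccc(-[c:4]2[n:10][n:2][cH:7][n:3][n:9]2)c1.CO[C:8]#[CH:11]>>CO[C:8]1=[CH:11][C@H:7]2[N:2]=[N:10][C@:4]1(c1cccc(C(F)(F)F)c1)[N:9]=[N:3]2`: C4 carries an aryl ring with a trifluoromethyl group meta to the point of attachment, C7 carries one hydrogen, C8 carries a methoxy group through its oxygen, and C11 carries one hydrogen.

As drawn, from left to right, this step is a Diels-Alder reaction of an azine with an alkyne.

Note to self on the partners. The azine, `FC(F)(F)c1cccc(-[c:4]2[n:10][n:2][cH:7][n:3][n:9]2)c1`, is a six-membered ring of four nitrogens and two carbons, running C4, N10, N2, C7, N3, N9. C4 and C7 are its two carbons, with two nitrogens between them on each side. The alkyne, `[CH:11]#[C:8]OC`, is methoxyacetylene, a terminal alkyne with C8 and C11 joined by the triple bond.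

Two bonds form: C4-C8 and C7-C11. The alkyne adds across the azine ring at its two carbons. C8-C11 drops to a double bond. N10-N2 rises to a double bond, and so does N9-N3. C4-N10, C4-N9, N2-C7 and N3-C7 each drop to a single bond.

The product, `CO[C:8]1=[CH:11][C@H:7]2[N:2]=[N:10][C@:4]1(c1cccc(C(F)(F)F)c1)[N:9]=[N:3]2`, is bicyclic. C4 and C7 are now its bridgeheads, linked by three two-atom bridges: one of carbon and two of nitrogen. C4 bears the aryl ring and C7 its hydrogen, each bridgehead now with four single bonds.

Counted from the separated molecules: electronic energies, gas phase, geometries from B3LYP-D3(BJ)/def2-SVP throughout.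

This step's barrier is 9.3 kcal/mol at B3LYP-D3(BJ)/def2-SVP and 12.9 kcal/mol at B3LYP-D3(BJ)/def2-TZVP: it moves by +3.6 kcal/mol.

In its class the 182 steps computed alike have a median move of +3.0 kcal/mol; eight of ten are found in the span from +2.5 kcal/mol to +4.0 kcal/mol: this step lies inside that span.

The B3LYP-D3(BJ)/def2-TZVP barrier of a next step computed alike is estimated from its B3LYP-D3(BJ)/def2-SVP barrier by adding the class's median, and 1.0 kcal/mol is the allowance: of the steps counted, eight of ten or more bear that out.

The bare distance between this step's two barriers is 3.6 kcal/mol; with the median added the sum reads 12.3 kcal/mol and misses by 0.6 kcal/mol: within the allowance.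

This step does not belong to the 182 steps counted.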